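`C[O:4][C:7](C)(O)[NH:6][CH2:2]C`

As drawn, the fully saturated carbon C7 of `C[CH2:2][NH:6][C:7](C)(O)[O:4]C` carries four different groups: a methyl group, a hydroxyl group, the ether oxygen O4 and the nitrogen N6. O4 links C7 to a methyl group. N6 bears one hydrogen and the ethyl group, whose methylene carbon C2 is the atom bonded to nitrogen; the other neighbours of C2 are two hydrogens and a methyl group. The molecule has no ring, no multiple bond and no formal charge. The step, with its reacting atoms labelled, is `C[O:4][C:7](C)(O)[NH:6][CH2:2]C>>[H]/[N:6]=[C:7](\C)O.C[O:4][CH2:2]C`. Its class: steps of two public data sets, computed anew, in which bonds between the same elements form, break and change their order in the same pattern.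

One molecule gives two. Following the labels across the arrow, C2 and O4 end up in the ether `C[CH2:2][O:4]C`, and C7 and N6 end up in `[H]/[N:6]=[C:7](\C)O`. The bond C2-N6 breaks, and the bond C7-O4 breaks. C2-O4 is the new bond, and it joins the ethyl group to the oxygen that keeps its methyl group. C7-N6 rises to a double bond. In the new ether, O4 bears the methyl group and C2. In the other product, C7 has three neighbours: N6, the methyl group and the hydroxyl group, both of which it carries over from the reactant. N6 has two neighbours, C7 and its hydrogen. No hydrogen changes its atom in this step. At the saddle point, the reacting atoms C2, O4, C7 and N6 form a ring of four atoms.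

Counted from the minimum at the reactant end of the path: electronic energies, gas phase, geometries from B3LYP-D3(BJ)/def2-SVP throughout. From M06-2X/def2-TZVP to ωB97M-V/def2-TZVP this step's barrier goes from 88.9 kcal/mol to 85.4 kcal/mol: by -3.5 kcal/mol. In its class, 143 steps computed alike, the same change comes to -3.2 kcal/mol in the median and to between -3.8 kcal/mol and -2.0 kcal/mol in eight of ten: this step lies inside that span. In eight of ten or more of these steps the class's median, added to the barrier at M06-2X/def2-TZVP, gave the barrier at ωB97M-V/def2-TZVP to within 1.2 kcal/mol: on a next step of the class computed alike allow for that much. For this step the sum is 85.7 kcal/mol and the barrier at ωB97M-V/def2-TZVP 85.4 kcal/mol: 0.3 kcal/mol apart, within the allowance; with nothing added the two barriers lie 3.5 kcal/mol apart; this step is itself among the 143 steps counted.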